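What has to happen to the bonds in `C[C@H](c1cccc(C(F)(F)F)c1)[CH:4]=[O+:8][BH3-:9]>>C[C@H](c1cccc(C(F)(F)F)c1)[CH2:4][O:8][BH2:9]`?

The bond H9-C4 has to be made and the bond B9-H9 has to be broken. As drawn, from left to right, this step is a hydride shift from boron to carbon in the Lewis adduct of a borane and a carbonyl compound.

Let us go through the left side of the arrow atom by atom. C4 is the carbon of a carbonyl group: it carries a double bond to O8, one hydrogen of its own and a single bond to a carbon stereocentre. That stereocentre bears a hydrogen, a methyl group and a benzene ring, and the ring has a trifluoromethyl group in the meta position. O8 has two neighbours, C4 and B9, and is drawn with a formal positive charge. B9 carries three hydrogens, H9 among them, and is drawn with a formal negative charge. The molecule as a whole is neutral, with the two opposite formal charges on neighbouring atoms.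

H9 starts on B9 and ends on C4. These two atoms share no bond in the reactant; O8 stands between them, bonded to each. The stereocentre and the ring keep every bond they have on both sides of the arrow.

In the product, C4 bears two hydrogens, the former H9 being the new one, and C4-O8 drops to a single bond. B9 is left with two hydrogens beside O8, and neither O8 nor B9 carries a formal charge.

On geometries from B3LYP-D3(BJ)/def2-SVP throughout: electronic energies in the gas phase, with barriers from the reactant at its lowest located minimum. -0.1 kcal/mol: by so much this step's barrier moves from M06-2X/def2-TZVP, 13.6 kcal/mol, to ωB97M-V/def2-TZVP, 13.5 kcal/mol. In its class, 30 steps computed alike, the same change comes to +0.1 kcal/mol in the median and to between -0.2 kcal/mol and +0.5 kcal/mol in eight of ten: this step lies inside that span. A small median move, +0.1 kcal/mol: on a next step of this class computed alike allow for 0.4 kcal/mol around the barrier at M06-2X/def2-TZVP with the median added: so near the sum came to the barrier at ωB97M-V/def2-TZVP in eight of ten or more of these steps. On this step itself 13.6 kcal/mol with the median added gives 13.7 kcal/mol, 0.2 kcal/mol from the 13.5 kcal/mol at ωB97M-V/def2-TZVP: within that allowance.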